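The question is which bonds change in this step and how high its barrier stands. The reaction as drawn is `N#Cc1cccc([N+:3]([CH-:6][CH:1]=[CH2:2])=[CH2:8])c1>>N#Cc1cccc([N:3]2[CH:6]=[CH:1][CH2:2][CH2:8]2)c1`. The step drawn here, read from left to right, is a 1,5-electrocyclisation of a C-vinyl azomethine ylide.

Nitrogen N3 carries three groups: an aryl ring, the methylene end C8 joined to it by a double bond, and the carbon C6 joined to it by a single bond. The aryl ring is a phenyl ring with a cyano group meta to N3, and it stays on N3 through the step. N3 bears the formal positive charge. C6 bears the formal negative charge and one hydrogen, and it carries the vinyl group: C1 with one hydrogen and C2 with two, linked by a double bond. C8 also has two hydrogens, so each end of the chain is a methylene end. That chain runs C8, N3, C6, C1, C2, with the aryl ring outside it on N3. In the reactant, C8 and C2 have no bond to each other.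

One bond forms in the step: C8-C2 is the new bond, and it joins the two methylene ends. N3-C8 drops to a single bond. C1-C2 drops to a single bond. C6-C1 rises to a double bond. No bond breaks as drawn.

The product is neutral and holds a new five-membered ring with one nitrogen. N3 now bears no formal charge and links the aryl ring to that ring, and C6 bears no formal charge.

On geometries from B3LYP-D3(BJ)/def2-SVP throughout: electronic energies in the gas phase, with barriers from the reactant at its lowest located minimum. Between B3LYP-D3(BJ)/def2-SVP and ωB97M-V/def2-TZVP this step's barrier moves by -1.6 kcal/mol: from 8.6 kcal/mol to 7.0 kcal/mol. Over 49 steps of the class, computed alike, that change has a median of -1.6 kcal/mol; its middle eight tenths run from -1.9 kcal/mol to -0.7 kcal/mol: this step lies inside that span. What to allow for on a next step of this class computed alike: 0.9 kcal/mol around the barrier at B3LYP-D3(BJ)/def2-SVP with the class's median added, as in eight of ten or more of these steps. For this step the sum is 7.0 kcal/mol and the barrier at ωB97M-V/def2-TZVP 7.0 kcal/mol: 0.0 kcal/mol apart, within the allowance; taken as it is, the barrier at B3LYP-D3(BJ)/def2-SVP misses that at ωB97M-V/def2-TZVP by 1.6 kcal/mol; this step is one of the 49 steps counted.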